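`N#C[C:7]([CH:3]=[CH2:6])=[CH2:5].C/[CH:9]=[CH:4]/[N+](=O)[O-]`

One group is swapped between these two cycloadditions. The diene carries a cyano group on C7 in `[CH2:6]=[CH:3][C:7](=[CH2:5])C#N` and a methyl group on C7 in `C=CC(=C)C`, and the partner in both is the nitroalkene `C/C=C/[N+](=O)[O-]`. The cyano case as a whole reads `N#C[C:7]([CH:3]=[CH2:6])=[CH2:5].C/[CH:9]=[CH:4]/[N+](=O)[O-]>>C[C@H:9]1[CH2:5][C:7](C#N)=[CH:3][CH2:6][C@@H:4]1[N+](=O)[O-]`.

Where does C7 sit relative to the action? It is an inner carbon of the diene. It takes no new bond itself. Its neighbour C5 does: C5-C9 forms at that end of the diene, and C6-C4 forms at the other end. C7-C5, C3-C6 and C4-C9 drop to single bonds and C3-C7 rises to a double bond, so the swapped group ends up on the ring alkene of a cyclohexene. The nitro group sits on C4 and the methyl group of the nitroalkene on C9. Both transition states are endo, with the reacting atoms in a ring of six.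

What does the swap do to the barrier? Does it shift the lengths of the two new bonds, or the charge on the carbon next door? Does it change where the reaction ends up?

To have the conventions stated once, energies are given in electronic energy at ωB97M-V/def2-TZVP//B3LYP-D3(BJ)/def2-SVP in the gas phase, unless something else is named, and a barrier is counted from the separated molecules. For the barrier, the calculation finds that from the methyl member to the cyano member the barrier in electronic energy above the separated molecules at ωB97M-V/def2-TZVP//B3LYP-D3(BJ)/def2-SVP in the gas phase goes up by 1.3 kcal/mol, from 17.2 kcal/mol to 18.5 kcal/mol.

Now the saddle points, with a note on terms: the bond orders are of Wiberg's kind, in the IAO basis and the charges are IAO charges, at B3LYP-D3(BJ)/def2-SVP. The group stands on C7. The bond to ask about at that end is C5-C9, set against its distant partner C6-C4. In the optimised structures, C5-C9 at the transition state of the cyano member, 2.14 Å, is shorter than C6-C4, 2.41 Å, and C5-C9 at the transition state of the methyl member, 2.13 Å, is shorter than C6-C4, 2.42 Å. On progress, at the transition state of the methyl member, C6-C4 is less advanced than C5-C9. As for the position along the path, the transition state is early in both members.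

What stays put when the two are laid side by side? Here the two members are about the same in the C6-C4 distance, the C5-C9 distance, the charge on C6 and the charge on C9, all at the transition state.

C5 is the reacting atom bonded to C7, and its charge is the next thing to check. The computed result is that the charge on C5 at the transition state of the cyano member, -0.24 e, is more positive than that at the transition state of the methyl member, -0.27 e. At the nitro-bearing carbon, the structures show C4 with a charge of -0.11 e at the transition state of the cyano member and C4 with a charge of -0.13 e at the transition state of the methyl member.

Where does each reaction end? For the two cyclohexenes, the reaction energy in electronic energy between the separate, relaxed molecules of the two sides at ωB97M-V/def2-TZVP//B3LYP-D3(BJ)/def2-SVP in the gas phase for the methyl member, -49.7 kcal/mol, and that for the cyano member, -49.8 kcal/mol, are about the same.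

One further check is the barrier taken straight from the geometry optimisation, where the barrier in electronic energy above the separated molecules at B3LYP-D3(BJ)/def2-SVP in the gas phase for the cyano member, 11.2 kcal/mol, is higher than that for the methyl member, 10.1 kcal/mol.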